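The 3-furyl member: `C=C/[CH:7]=[CH:5]\[CH:3]=[CH:2]/[CH2:1]c1ccoc1>>C=C[CH2:7]/[CH:5]=[CH:3]\[CH:2]=[CH:1]\c1ccoc1`
The dimethoxymethyl member: `C=C/[CH:7]=[CH:5]\[CH:3]=[CH:2]/[CH2:1]C(OC)OC>>C=C[CH2:7]/[CH:5]=[CH:3]\[CH:2]=[CH:1]\C(OC)OC`
The pair shown is made of two reactions of a single class: each time, from left to right as drawn, a [1,5]-sigmatropic hydrogen shift.

One group changes between the two reactions: on C1, the 3-furyl member carries a 3-furyl ring and the dimethoxymethyl member a dimethoxymethyl group. The ring is bonded to C1 through one of its carbons, the dimethoxymethyl group through the carbon that bears both methoxy groups. Note for later: the left-hand side of each member is an open carbon chain with a vinyl group on C7 at one end and, at the other end, a saturated C1 holding H1 and the varied group. The right-hand side is an open chain too, but here C7 is the saturated carbon holding the former H1, still bonded to the vinyl group. Bonds, the same in both members: the right-hand side has H1-C7, which the left-hand side lacks, and H1-C1 is lost. C1-C2 and C3-C5 each rise to a double bond; C2-C3 and C5-C7 each drop to a single bond. Position of the group: on C1 on both sides, so directly on an atom whose bonds change. C7 stands at the opposite end of the chain C1-C2-C3-C5-C7, four bonds from C1.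

A reaction energy is, for both members, the difference between the reactant and the product, each at its lowest located minimum, left-hand side subtracted from right-hand side; lower means further towards the negative; at 1.0 kcal/mol or less apart, two reaction energies are too close to call; at neither level is a structure relaxed again: reactants and products stand as optimised at B3LYP-D3(BJ)/def2-SVP; only the level changes; the reaction energies stay electronic and in the gas phase. At M06-2X/def2-TZVP, -0.3 kcal/mol is computed as the reaction energy of the 3-furyl member, 4.2 kcal/mol as that of the dimethoxymethyl member; the 3-furyl member's reaction energy is the lower of the two, by 4.5 kcal/mol. At ωB97M-V/def2-TZVP the reaction energy of the 3-furyl member is -0.3 kcal/mol and that of the dimethoxymethyl member 3.4 kcal/mol; the two differ by 3.7 kcal/mol, with the 3-furyl member the lower. Subtracting the 3-furyl member's reaction energy from the dimethoxymethyl member's gives the energy of a formal exchange: the dimethoxymethyl member's reaction forwards, the 3-furyl member's backwards. From M06-2X/def2-TZVP to ωB97M-V/def2-TZVP, 0.0 kcal/mol is the shift of the 3-furyl member's reaction energy and -0.8 kcal/mol that of the dimethoxymethyl member's; the difference reads +4.5 kcal/mol at M06-2X/def2-TZVP and +3.7 kcal/mol at ωB97M-V/def2-TZVP and so changes by 0.8 kcal/mol. The count for this class covers 243 pairs built from 139 reactions: signs aside, the median is 0.6 kcal/mol for a reaction energy's shift and 0.2 kcal/mol for a difference's change, and 0.6 kcal/mol bounds the change in eight pairs out of ten; ranking is possible at M06-2X/def2-TZVP for 125 pairs: at ωB97M-V/def2-TZVP the ranking comes out the same in 118, opposite in none, too close to call in 7; the pairs counted for the class include this pair. In the case of one more pair from this class, the difference at ωB97M-V/def2-TZVP can be put equal to the one at M06-2X/def2-TZVP, a rule that is off by 0.6 kcal/mol or less eight times out of ten; the ranking is kept in 118 of 125 ranked pairs; for a single reaction energy the median shift is 0.6 kcal/mol: at least twice a difference's 0.2 kcal/mol; the accuracy of either level is not what these counts test. In this pair the difference changes by 0.8 kcal/mol, outside the rule's 0.6 kcal/mol; and the 3-furyl member keeps the lower reaction energy from M06-2X/def2-TZVP to ωB97M-V/def2-TZVP.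

How often such an estimate holds was counted on some computed cases of the class; for further cases it may hold less often.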